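Look with me at what sits on the reacting atoms in `[N-:1]=[N+:8]=[O:4].CC(=O)O[C:3]1=[CH:5]CCCC1>>CC(=O)O[C@:3]12CCCC[C@H:5]1[N:1]=[N:8][O:4]2`. You see C3, an alkene carbon in a six-membered carbocycle, carrying the acetoxy group through its oxygen; C5, its partner across the double bond, carries one hydrogen and a ring methylene. The other molecule is nitrous oxide, a chain of three atoms, N1, N8 and O4, drawn with a formal negative charge on N1 and a formal positive charge on N8.

The step drawn here, read from left to right, is a 1,3-dipolar cycloaddition of nitrous oxide to an alkene.

Which bonds have to change? Two bonds form: O4-C3, from the oxygen end of the chain to the carbon bearing the acetoxy group, and N1-C5, from the nitrogen end to the carbon bearing the hydrogen. C3-C5 drops to a single bond, and so does O4-N8.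

And what is new in the product? You now have a ring through C3, O4, N8, N1 and C5, fused to the carbocycle along C3-C5 and drawn with no formal charges. C3 bears two oxygens, O4 and the acetoxy oxygen, and C5 bears N1 and its hydrogen.

Counted from the separated molecules: electronic energies, gas phase, geometries from B3LYP-D3(BJ)/def2-SVP throughout. Between B3LYP/def2-SVP and B3LYP-D3(BJ)/def2-SVP this step's barrier moves by -6.5 kcal/mol: from 31.2 kcal/mol to 24.7 kcal/mol. Over 79 steps of the class, computed alike, that change has a median of -5.7 kcal/mol; its middle eight tenths run from -6.5 kcal/mol to -4.7 kcal/mol: this step lies at the lower edge of that span. For a next step computed alike expect the barrier at B3LYP-D3(BJ)/def2-SVP within 1.0 kcal/mol of its barrier at B3LYP/def2-SVP plus the class's median: the sum lay that near in eight of ten or more of the steps counted. If nothing is added, this step's barrier at B3LYP/def2-SVP is 6.5 kcal/mol off the one at B3LYP-D3(BJ)/def2-SVP; adding the median gives 25.5 kcal/mol and leaves 0.8 kcal/mol: within the allowance. This step is itself among the 79 steps counted.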